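`O=[C:8]=[C:3](Cl)Cl.C1COC(C[C:6]#[CH:2])O1`

Two bonds have to be made, C3-C6 and C8-C2, and none has to break outright: `O=[C:8]=[C:3](Cl)Cl.C1COC(C[C:6]#[CH:2])O1>>O=[C:8]1[C:3](Cl)(Cl)[C:6](CC2OCCO2)=[CH:2]1`. As drawn, from left to right, this step is a [2+2] cycloaddition of a ketene with an alkyne to a cyclobutenone. The ketene is dichloroketene: C8 is its central carbon, double-bonded to the oxygen on one side and to C3 on the other, and C3 carries two chlorines and no hydrogen. The alkyne is terminal. C2 is its end carbon and bears one hydrogen; C6 is the inner carbon and bears a methylene group, which links it to the acetal carbon of a five-membered dioxolane ring with two oxygens. Neither molecule has a formal charge. C3-C8 drops to a single bond. C2-C6, a triple bond in the alkyne, is a double bond in the product. New in the product is a four-membered carbon ring: C3 is now a saturated carbon with both chlorines, C8 is a ring ketone carbon, and the alkene carbons C2 and C6 carry the hydrogen and the side chain. Gas phase, electronic energies, barriers from the separated molecules; the geometries come from B3LYP-D3(BJ)/def2-SVP. Between B3LYP-D3(BJ)/def2-SVP and B3LYP-D3(BJ)/def2-TZVP this step's barrier moves by +4.0 kcal/mol: from 3.9 kcal/mol to 7.9 kcal/mol. Computed alike, 102 steps of its class show a median move of +3.0 kcal/mol; eight of ten moves range from +2.2 kcal/mol to +4.3 kcal/mol: this step lies inside that span. Take what B3LYP-D3(BJ)/def2-SVP gives for the barrier of a next step computed alike, add the class's median, and the result estimates the B3LYP-D3(BJ)/def2-TZVP barrier within an allowance of 1.3 kcal/mol: no fewer than eight of ten counted steps lay within the allowance. Left as it stands, this step's 3.9 kcal/mol at B3LYP-D3(BJ)/def2-SVP lies 4.0 kcal/mol from its barrier at B3LYP-D3(BJ)/def2-TZVP; with the median added the sum reads 6.9 kcal/mol and misses by 1.0 kcal/mol: within the allowance. None of the 102 steps counted is this step.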